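How high is the barrier of this step, when one saddle point can be quoted as so many different numbers?

Look at the structures as drawn: `C=CC[N+:6](=[CH2:9])[O-:5].CC(=O)N(C)[CH:1]=[CH2:2]>>C=CC[N:6]1[CH2:9][CH2:2][C@@H:1](N(C)C(C)=O)[O:5]1`. On one side N6 bears an allyl group, the oxygen O5 and the methylene end C9. On the other side C2 is a terminal methylene end, doubly bonded to C1. C1 carries a nitrogen with a methyl group and an acetyl group. Two bonds form, C9-C2 and O5-C1. The product as drawn holds a ring of five atoms.

The step drawn here, read from left to right, is a 1,3-dipolar cycloaddition of a nitrone to an alkene.

The forecaster reasoned that the amide nitrogen would narrow the frontier gap toward the accepting orbital of the nitrone. From the structures one would expect a barrier below that of a plain alkene. The forecaster reasoned further that two pi bonds would become two sigma bonds in a new ring. It expected an exothermic step, although the amide nitrogen would lose its conjugation with the vinyl group.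

Now for a convention. From here on, energies are given in electronic energy at ωB97M-V/def2-TZVP//B3LYP-D3(BJ)/def2-SVP in the gas phase and a barrier is counted from the separated molecules, unless something else is named.

We begin with the bare climb, where the calculation gives a 10.2 kcal/mol barrier in electronic energy above the separated molecules at ωB97M-V/def2-TZVP//B3LYP-D3(BJ)/def2-SVP in the gas phase. The blind forecast of 12.5 kcal/mol for the barrier in electronic energy above the separated molecules at ωB97M-V/def2-TZVP//B3LYP-D3(BJ)/def2-SVP in the gas phase came out 2.3 kcal/mol too high.

Every barrier from here on belongs to that same saddle point. Next on the ladder comes an 11.6 kcal/mol barrier in electronic energy with zero-point energy above the separated molecules at ωB97M-V/def2-TZVP//B3LYP-D3(BJ)/def2-SVP in the gas phase. One rung up stands an 11.0 kcal/mol barrier in enthalpy above the separated molecules at ωB97M-V/def2-TZVP//B3LYP-D3(BJ)/def2-SVP in the gas phase. The step to free energy brings a 24.6 kcal/mol barrier in free energy (harmonic, 1 atm) above the separated molecules at ωB97M-V/def2-TZVP//B3LYP-D3(BJ)/def2-SVP in the gas phase. The other standard state gives a 22.8 kcal/mol barrier in free energy (harmonic, 1 M) above the separated molecules at ωB97M-V/def2-TZVP//B3LYP-D3(BJ)/def2-SVP in the gas phase.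

The treatment of low modes after Grimme gives each vibration an entropy between that of a harmonic oscillator and that of a free rotor, closer to the rotor the softer the vibration, while zero-point energy and enthalpy stay harmonic. With this treatment the climb comes out as a 25.5 kcal/mol barrier in free energy (low modes after Grimme, 1 atm) above the separated molecules at ωB97M-V/def2-TZVP//B3LYP-D3(BJ)/def2-SVP in the gas phase. Its counterpart for the other standard state is a 23.6 kcal/mol barrier in free energy (low modes after Grimme, 1 M) above the separated molecules at ωB97M-V/def2-TZVP//B3LYP-D3(BJ)/def2-SVP in the gas phase.

Now move the zero to the minimum at the reactant end of the path, where the calculation finds an 18.4 kcal/mol barrier in electronic energy above the complex of the two partners at ωB97M-V/def2-TZVP//B3LYP-D3(BJ)/def2-SVP in the gas phase. From that same zero, the low-mode treatment yields a 20.4 kcal/mol barrier in free energy (low modes after Grimme, 1 M) above the complex of the two partners at ωB97M-V/def2-TZVP//B3LYP-D3(BJ)/def2-SVP in the gas phase.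

Where does the step lead? The two sides show a -34.7 kcal/mol reaction energy in electronic energy between the separate, relaxed molecules of the two sides at ωB97M-V/def2-TZVP//B3LYP-D3(BJ)/def2-SVP in the gas phase. The blind forecast of -31.0 kcal/mol for the reaction energy in electronic energy between the separate, relaxed molecules of the two sides at ωB97M-V/def2-TZVP//B3LYP-D3(BJ)/def2-SVP in the gas phase came out 3.7 kcal/mol too high. The path has a -26.2 kcal/mol reaction energy in electronic energy between the minima at the two ends of the path at ωB97M-V/def2-TZVP//B3LYP-D3(BJ)/def2-SVP in the gas phase. The geometry method gives a -18.9 kcal/mol reaction energy in electronic energy between the minima at the two ends of the path at B3LYP-D3(BJ)/def2-SVP in the gas phase.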